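`FC(F)(F)O[C:4]1=[C:10](Cl)[C:6](=[O:7])[C:3](=[O:9])[O:2]1`

The group on C4 is what separates the two reactants: a trifluoromethoxy group in `[O:9]=[C:3]1[O:2][C:4](OC(F)(F)F)=[C:10](Cl)[C:6]1=[O:7]` and an isopropyl group in `CC(C)[C:4]1=[C:10](Cl)[C:6](=[O:7])[C:3](=[O:9])[O:2]1`. Everything else is shared. Each reactant is a five-membered ring holding two adjacent carbonyl groups. C4 is bonded to the ring oxygen O2 and to C10, which bears a chlorine. O2 leads on to the carbonyl carbon C3, and C3 is bonded to C6, the carbon that carries O7.

The varied group therefore stands on a reacting atom. O2-C3 and C3-C6 break, and C3 leaves with O9 as carbon monoxide. O2-C4 and C6-C10 rise to double bonds, C3-O9 rises to a triple bond and C10-C4 drops to a single bond.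

What should a group on that atom do to the barrier? The forecaster reasoned that the trifluoromethoxy oxygen would donate weakly into the ring double bond. It expected that reactant to be a little less stabilized. It also expected the transition state to gain from an oxygen on C4, a carbon that would be turning into a carbonyl carbon. The forecaster concluded that the trifluoromethoxy member should have the lower barrier. It judged the effect secondary because the group would act one carbon removed from the breaking bonds.

What follows is electronic energy at ωB97M-V/def2-TZVP on geometries from B3LYP-D3(BJ)/def2-SVP in the gas phase wherever nothing else is named, with each barrier counted from the reactant at its lowest located minimum. The blind forecast that the trifluoromethoxy member would have the lower barrier holds: the barrier in electronic energy above the reactant at its lowest located minimum at ωB97M-V/def2-TZVP//B3LYP-D3(BJ)/def2-SVP in the gas phase for the isopropyl member, 31.0 kcal/mol, is higher than that for the trifluoromethoxy member, 17.3 kcal/mol. On the size of the difference, the blind forecast of 2.0 kcal/mol for the gap by which the trifluoromethoxy member would lie below the other, both barriers taken in electronic energy above the reactant at its lowest located minimum at ωB97M-V/def2-TZVP//B3LYP-D3(BJ)/def2-SVP in the gas phase, came out 11.7 kcal/mol too small. In the calculation, the barrier in electronic energy above the reactant at its lowest located minimum at ωB97M-V/def2-TZVP//B3LYP-D3(BJ)/def2-SVP in the gas phase of the trifluoromethoxy member lies 13.7 kcal/mol below that of the isopropyl member.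

Now the two transition states. Charges are IAO charges and bond orders are Wiberg bond orders in the IAO basis, at B3LYP-D3(BJ)/def2-SVP. The transition state is late in both members, and the mean share of their change in bond order that the two breaking bonds have made at the transition state of the isopropyl member, 74%, is larger than that at the transition state of the trifluoromethoxy member, 68%. Taking the two breaking bonds of the trifluoromethoxy member one against the other, at the transition state of the trifluoromethoxy member, O2-C3 is further along than C3-C6.

How evenly do the bonds change? The synchronicity at the transition state of the trifluoromethoxy member, 0.77, is smaller than that at the transition state of the isopropyl member, 0.90.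

Where does the step end? Both members end at carbon monoxide and an open-chain ketene, and the reaction energy in electronic energy between the separate, relaxed molecules of the two sides at ωB97M-V/def2-TZVP//B3LYP-D3(BJ)/def2-SVP in the gas phase for the trifluoromethoxy member, 3.4 kcal/mol, is lower than that for the isopropyl member, 19.0 kcal/mol.

What charges sit on the atoms around the leaving carbon? At the ring oxygen, the charge on O2 at the transition state of the isopropyl member, -0.41 e, and that at the transition state of the trifluoromethoxy member, -0.43 e, are about the same. Next along the ring, the charge on C6 at the transition state of the trifluoromethoxy member, 0.40 e, is more negative than that at the transition state of the isopropyl member, 0.43 e. For the leaving carbon itself, the charge on C3 at the transition state of the isopropyl member, 0.25 e, is more negative than that at the transition state of the trifluoromethoxy member, 0.32 e.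

Does the charge on C3 at the transition state go along with the barrier here?

In this pair the lower barrier in electronic energy above the reactant at its lowest located minimum at ωB97M-V/def2-TZVP//B3LYP-D3(BJ)/def2-SVP in the gas phase goes with the more positive charge on C3 at the transition state.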